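`C[Si](C)(C)O/[CH:7]=[CH:1]/[CH2:9][B:8](C)C`

Let us start at the board with what sits where. B8 carries two methyl groups and stands on the methylene carbon C9. C7 carries a trimethylsilyloxy group and a hydrogen, and C1 links C7 to C9. We write the step out as drawn: `C[Si](C)(C)O/[CH:7]=[CH:1]/[CH2:9][B:8](C)C>>C[Si](C)(C)O[C@H:7]([B:8](C)C)[CH:1]=[CH2:9]`. On the left, C7 is double-bonded to C1. On the right, C1 is double-bonded to C9, and B8 stands on C7, the carbon that bears the oxygen. So B8-C7 forms and B8-C9 breaks, while C9-C1 rises to a double bond and C1-C7 drops to a single bond. As drawn, from left to right, this step is a 1,3-borotropic shift of an allylboron compound.

What would one expect from these structures alone? The forecaster reasoned that the oxygen on C7 would push electron density into the pi system and make C7 the most electron-rich carbon, a mistake, since in a silyl enol ether that donation enriches the far alkene carbon, C1. On that premise, electron-poor boron should want to land on C7, and B8 should engage C7 while B8-C9 stays largely intact. So the forecaster expected B8-C7 to change before B8-C9. The forecaster judged the swap of a conjugated oxygen for a plain terminal alkene to be roughly balanced, so the transition state should sit near the middle of the path. It argued that the donating oxygen would make the shift easy. It pictured both bonds changing in one continuous motion through a single transition state.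

Now we follow the path from the reactant end. What follows is electronic energy at B3LYP-D3(BJ)/def2-SVP in the gas phase wherever nothing else is named, with each barrier counted from the minimum at the reactant end of the path. By bond order is meant the Wiberg bond order in the IAO basis, by charge the IAO charge. Let us keep our eyes on B8 and its two carbons, C7 and C9. 1% into the stretch of the path in which the bonds change, the electronic energy at B3LYP-D3(BJ)/def2-SVP in the gas phase stands at 3.0 kcal/mol above the minimum at the reactant end of the path; B8-C7 is 2.57 Å long (bond order 0.13), B8-C9 is 1.59 Å long (0.94).

Where does the transition state lie? The transition state lies at 66% of the stretch of the path in which the bonds change. How high does it stand? The calculation gives a barrier of 15.2 kcal/mol in electronic energy above the minimum at the reactant end of the path at ωB97M-V/def2-TZVP//B3LYP-D3(BJ)/def2-SVP in the gas phase. The path's own profile carries a barrier of 17.6 kcal/mol in electronic energy above the minimum at the reactant end of the path at B3LYP-D3(BJ)/def2-SVP in the gas phase. The blind forecast of 11.0 kcal/mol for the barrier in electronic energy above the minimum at the reactant end of the path at B3LYP-D3(BJ)/def2-SVP in the gas phase was 6.6 kcal/mol too low.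

How far have the two bonds gone at the transition state? The blind forecast that the transition state would be central does not hold: the two forming and breaking bonds have made 61% of their change in bond order at the transition state, on average: by that measure (under 40% early, over 60% late) it is late; where it lies on the way, in per cent of the stretch, is another measure. At the transition state, B8-C9 is less advanced than B8-C7.

Do B8-C7 and B8-C9 change together or one after the other? B8-C7 reaches half of its change at 57% of the stretch of the path in which the bonds change, and B8-C9 reaches half of its change at 65% of that stretch. The blind forecast that B8-C7 would change before B8-C9 along the path has the numbers leaning for it: they put B8-C7 ahead, though not by enough on every measure for a firm call. Now the shape of the whole path: the forecast that the path would run in one stage holds: the path has a single stage.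

Once more we look at B8, C7 and C9. 76% into the stretch of the path in which the bonds change, the electronic energy at B3LYP-D3(BJ)/def2-SVP in the gas phase stands at 16.2 kcal/mol above the minimum at the reactant end of the path; B8-C7 is 1.66 Å long (bond order 0.79), B8-C9 is 2.17 Å long (0.34). The point at 76% of that stretch is not the path's end: its energy stands 9.9 kcal/mol above the minimum at the product end of the path. The step has a reaction energy of 6.3 kcal/mol in electronic energy between the minima at the two ends of the path at B3LYP-D3(BJ)/def2-SVP in the gas phase. At this level, the step is more uphill than the roughly balanced swap that the forecaster expected.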